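As drawn in `OC[NH:2][O:5][CH3:6]>>OC[N@@H+:2]([O-:5])[CH3:6]`, N2 carries one hydrogen, a hydroxymethyl group and a methoxy group, whose oxygen O5 is bound to the methyl carbon C6. A carbon-nitrogen bond forms and a carbon-oxygen bond breaks: this step and the other members of its class, steps that start from one molecule, taken from two public data sets and computed anew, share this pattern of bonds. The sorting looks at the changing bonds and at which of them share an atom, at nothing beyond in the molecule; the members hold up to 10 non-hydrogen atoms. The reactant is an open chain with no ring and no formal charge, and its heavy atoms run from the hydroxyl oxygen over the methylene carbon to N2, then O5, then C6. Three atoms take part in the change, and O5 stands between the other two, with two bonds separating C6 from N2. C6-O5 breaks and C6-N2 forms, so the methyl group passes from O5 to the neighbouring nitrogen. In the product, N2 bears four different substituents: the methyl group, the hydroxymethyl group, O5 and one hydrogen. That makes N2 a stereocentre, drawn with a defined configuration, and the reactant has none. N2 now bears a formal positive charge, and O5, bound to N2 alone, bears a formal negative charge. Geometries from B3LYP-D3(BJ)/def2-SVP; on them electronic energies in the gas phase, barriers from the minimum at the reactant end of the path. -2.5 kcal/mol: by so much this step's barrier moves from M06-2X/def2-TZVP, 77.5 kcal/mol, to ωB97M-V/def2-TZVP, 75.0 kcal/mol. For that change the class's median is -2.3 kcal/mol over 120 steps computed alike; eight of ten lie between -3.1 kcal/mol and -0.2 kcal/mol; this step lies inside that span. For a next step of this class computed alike, add the class's median to its barrier at M06-2X/def2-TZVP and allow 2.1 kcal/mol either way for the barrier at ωB97M-V/def2-TZVP: the sum lay that near in eight of ten or more of the steps counted. With nothing added this step's barriers at M06-2X/def2-TZVP and at ωB97M-V/def2-TZVP lie 2.5 kcal/mol apart; the sum with the median, 75.2 kcal/mol, is 0.2 kcal/mol off, within the allowance. This step is itself among the 120 steps counted.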